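`C[CH:5]=[C:2]=O.CC(C)[CH:3]=[C:7]=O`

Two bonds have to be made in this step. C5-C7 forms between C5, the methyl-bearing carbon of `C[CH:5]=[C:2]=O`, and C7, the central carbon of `CC(C)[CH:3]=[C:7]=O`. C2-C3 forms between C2, the central carbon of the methyl-bearing molecule, and C3, the isopropyl-bearing carbon of the other molecule. No bond has to break outright: C5-C2 drops to a single bond, and C3-C7 drops to a single bond. Both carbon-oxygen double bonds remain. The drawn product `CC(C)[C@H:3]1[C:7](=O)[C@H:5](C)[C:2]1=O` has a four-membered ring running through C3, C2, C5 and C7, with carbonyl groups at C2 and C7. The step drawn here, read from left to right, is a [2+2] cycloaddition of two ketenes to a cyclobutane-1,3-dione.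

The saddle point of this step and the minima on both sides were optimised at B3LYP-D3(BJ)/def2-SVP, and every other level here is a single point on those geometries. How high is the barrier at the geometry's own level? What do the other two levels give on the same structures, and how far does each of their barriers lie from that first value?

Barriers are counted from the separated molecules; unless something else is named they are given in electronic energy, in the gas phase, at B3LYP-D3(BJ)/def2-SVP. The step has to pass a 14.6 kcal/mol barrier in electronic energy above the separated molecules at B3LYP-D3(BJ)/def2-SVP in the gas phase. The next level changes the functional and keeps the basis set, and it gives a 16.8 kcal/mol barrier in electronic energy above the separated molecules at ωB97X-D/def2-SVP//B3LYP-D3(BJ)/def2-SVP in the gas phase. The third level keeps that functional and changes the basis set, and its single point gives an 18.6 kcal/mol barrier in electronic energy above the separated molecules at ωB97X-D/def2-TZVP//B3LYP-D3(BJ)/def2-SVP in the gas phase.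

What of the two ends of the step, the separate reactants and the ring product? The geometry's own level assigns a -31.0 kcal/mol reaction energy in electronic energy between the separate, relaxed molecules of the two sides at B3LYP-D3(BJ)/def2-SVP in the gas phase. The second level assigns a -37.1 kcal/mol reaction energy in electronic energy between the separate, relaxed molecules of the two sides at ωB97X-D/def2-SVP//B3LYP-D3(BJ)/def2-SVP in the gas phase. The third level assigns a -29.7 kcal/mol reaction energy in electronic energy between the separate, relaxed molecules of the two sides at ωB97X-D/def2-TZVP//B3LYP-D3(BJ)/def2-SVP in the gas phase.

That leaves the distance of each single-point barrier from the geometry's own level, taken in the same order. In electronic energy in the gas phase, the change from B3LYP-D3(BJ)/def2-SVP to ωB97X-D/def2-SVP//B3LYP-D3(BJ)/def2-SVP raises the barrier, counted from the separated molecules, by 2.2 kcal/mol. For the third level, in electronic energy in the gas phase, the change from B3LYP-D3(BJ)/def2-SVP to ωB97X-D/def2-TZVP//B3LYP-D3(BJ)/def2-SVP raises the barrier, counted from the separated molecules, by 4.0 kcal/mol.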